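Student: How high is the barrier of this step, and how much does that number depend on the level of theory?

Tutor: Let us start with the bonds, reading them off the labelled reaction `C[Se:8]c1c(F)c(F)c(F)c(F)c1F.FC(F)(F)[C:2](=[O:3])[O:6][OH:1]>>C[Se@:8](c1c(F)c(F)c(F)c(F)c1F)=[O:1].FC(F)(F)[C:2]([OH:3])=[O:6]`. Two bonds form, Se8-O1 and H1-O3, and two break, O1-H1 and O1-O6. Atom O1 leaves O6 and ends on Se8, and H1 leaves O1 and ends on O3. In the acid part, O6-C2 rises to a double bond and C2-O3 drops to a single bond. Se8 keeps its methyl group and its fluorinated ring throughout, and C2 keeps its trifluoromethyl group. As drawn, from left to right, this step is an oxidation of a selenide to the selenoxide by a peracid.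

Everything below rests on structures optimised at B3LYP-D3(BJ)/def2-SVP: the saddle point and the minima on both sides. The other levels are single points on those structures. That leaves some open questions. What does going from the geometry's own level to each of the others do to the barrier? How high is the barrier at each level? And what happens to the number when we count from another starting point?

For what comes next, unless the sentence names something else, read every energy as electronic energy at B3LYP-D3(BJ)/def2-SVP in the gas phase and every barrier as measured from the separated molecules.

Take the shifts first, beginning with the level whose name stays closest to the geometry's own. From B3LYP-D3(BJ)/def2-SVP to B3LYP/6-31G(d)//B3LYP-D3(BJ)/def2-SVP the barrier, counted from the separated molecules, rises by 3.7 kcal/mol; both barriers are in electronic energy in the gas phase. Now the second single-point level: from B3LYP-D3(BJ)/def2-SVP to PBE0-D3(BJ)/def2-TZVP//B3LYP-D3(BJ)/def2-SVP the barrier, counted from the separated molecules, rises by 5.0 kcal/mol; both barriers are in electronic energy in the gas phase.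

With the shifts told, we can turn to the barriers themselves, in the same order of levels. Level after level on the same structures (the saddle point and the minima on both sides, from B3LYP-D3(BJ)/def2-SVP), the barrier in electronic energy above the separated molecules in the gas phase reads 0.0 kcal/mol at B3LYP-D3(BJ)/def2-SVP, 3.7 kcal/mol at B3LYP/6-31G(d) and 5.0 kcal/mol at PBE0-D3(BJ)/def2-TZVP.

The separated molecules are one starting point. The two partners also form a complex, and that complex offers a second place to count from. How high does the saddle point stand from there? The calculation finds a barrier of 11.2 kcal/mol above the complex of the two partners, in electronic energy at B3LYP-D3(BJ)/def2-SVP in the gas phase. Counted from the complex of the two partners the barrier in electronic energy at B3LYP-D3(BJ)/def2-SVP in the gas phase is 11.2 kcal/mol higher than counted from the separated molecules. The depth of the complex is no sharp number here: in a double-zeta basis close partners borrow each other's basis functions, and that lowers both the complex and the transition state by a few kcal/mol against the separated molecules.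

Now the two sides of the step as a whole, taken as separate molecules. The geometry's own level gives a -23.2 kcal/mol reaction energy between the separate, relaxed molecules of the two sides, in electronic energy at B3LYP-D3(BJ)/def2-SVP in the gas phase. The first single-point level gives a -21.2 kcal/mol reaction energy between the separate, relaxed molecules of the two sides, in electronic energy at B3LYP/6-31G(d)//B3LYP-D3(BJ)/def2-SVP in the gas phase. The second single-point level gives a -29.6 kcal/mol reaction energy between the separate, relaxed molecules of the two sides, in electronic energy at PBE0-D3(BJ)/def2-TZVP//B3LYP-D3(BJ)/def2-SVP in the gas phase.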